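How far along its path does the saddle point of this step lie, how does that go with the reaction energy, and does this step go with its class?

As drawn, the reaction is `FC(F)[C:5]#[N+:4][S-:1].FC(F)(F)[C:2]#[CH:6]>>FC(F)[c:5]1[n:4][s:1][cH:6][c:2]1C(F)(F)F`. In `FC(F)[C:5]#[N+:4][S-:1]`, C5 carries a difluoromethyl group, a carbon with two fluorines and one hydrogen, and a triple bond joins C5 to N4. N4 has no substituent of its own. It bears the formal positive charge and is bonded to S1, which bears the formal negative charge and has no other neighbour. In `[CH:6]#[C:2]C(F)(F)F`, a triple bond joins C2 to C6. C2 carries a trifluoromethyl group, a carbon with three fluorines, and C6 carries one hydrogen. The step drawn here, read from left to right, is a 1,3-dipolar cycloaddition of a nitrile sulfide to an alkyne.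

The account of the step starts from the labels on both sides of the arrow. The atoms C5, N4 and S1 make up a chain of three, with C5 and S1 at its ends and N4 in its middle. The alkyne brings the pair C2 and C6. Two bonds form: C5-C2 and S1-C6. Both new bonds belong to the same step. No bond breaks in the drawing, and every atom on the left reappears on the right. C5-N4 is a triple bond on the left and a ring bond on the right, and C2-C6 likewise. The formal charges on N4 and S1 are absent from the product.

The product `FC(F)[c:5]1[n:4][s:1][cH:6][c:2]1C(F)(F)F` has a five-membered ring. Going round it, the atoms run C5, N4, S1, C6, C2 and back to C5. The two new bonds differ in what their atoms bear. C5-C2 joins the carbon with the difluoromethyl group to the carbon with the trifluoromethyl group, so these two groups end up on neighbouring ring atoms. S1-C6 joins the unsubstituted sulfur to the carbon with the hydrogen, so that hydrogen stays on the ring next to S1. N4 stands between C5 and S1 and remains without a substituent.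

At B3LYP-D3(BJ)/def2-SVP in the gas phase: electronic energies, counted from the complex of the two partners; a bond's progress is the share made of its change in Wiberg bond order between the path's two ends. The step has a barrier of 8.3 kcal/mol and a reaction energy of -84.7 kcal/mol. At the saddle point C5-C2 measures 2.38 Å (bond order 0.20) and S1-C6 measures 2.73 Å (bond order 0.23). The 205 steps of its class, computed alike, have a median of 18% for how far the two forming bonds have come at the saddle point, and eight of ten lie between 16% and 20%; here it is 17% on the mean: this step lies at the lower edge of that span, within a point of its end. Of these steps the half with a reaction energy of -75.4 kcal/mol or under has its saddle points at a median of 17%, the other half at 19%: in this class the bonds have come less far at the saddle points of the more downhill steps; this step is of the more downhill half. Beside two other classes computed alike, from the most downhill on, each with its median reaction energy and the median of how far the bonds have come at its saddle points: this step's own class, 205 steps: -75.4 kcal/mol, 18%; 209 steps of the kind a four-electron ring opening of a 2H-oxete: -27.6 kcal/mol, 48%; 42 steps of the kind a Chugaev elimination: +2.6 kcal/mol, 45%. Eight of ten or more of the steps of this step's class keep within 2 points of its median; allow for as much on a next step of the class; less far the more downhill that next step is. This step's reaction energy is better taken from ωB97M-V/def2-TZVP, which on the same geometries gives -93.8 kcal/mol. At ωB97M-V/def2-TZVP the median reaction energy for this step's class would be about -83 kcal/mol in place of -75.4 kcal/mol.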